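In `CC(C)CC[C@:7]1([N:1](C)C)[N:4]=[N:6]1>>CC(C)CC[C:7][N:1](C)C.[N:4]#[N:6]`, the bonds to be broken are C7-N4 and C7-N6, and between atoms that start apart none has to be made. The step drawn here, read from left to right, is a loss of dinitrogen from a diazirine to a carbene. The left side is one neutral molecule containing eight carbon atoms and three nitrogen atoms. Its three-membered ring consists of C7, N4 and N6, with a double bond drawn between N4 and N6. C7 is the ring's sole carbon atom and bears no hydrogen; its two substituents are a dimethylamino group, attached through N1, and an isopentyl chain. Every link between the N4-N6 unit and the rest of the molecule runs through C7, and the two bonds named at the outset are those links. The right side is two separate neutral molecules. One is dinitrogen, which consists of N4 and N6 alone; in it, N4-N6 rises to a triple bond. The other is the carbene, which takes all eight carbon atoms and N1. Its C7 carries no formal charge as drawn. The ring has disappeared from the right side, and each product is an open-chain species: the carbene has a branched skeleton, and dinitrogen is a diatomic molecule.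

The class is one in which one molecule becomes two; everything here is at B3LYP-D3(BJ)/def2-SVP in the gas phase, the geometries and harmonic frequencies too; the two reaction energies told here are taken between the separate, relaxed molecules of the two sides, as the product side's energy less the reactant side's; free energies are for ideal gases at 298.15 K, each species at 1 atm. For this step the calculation gives a reaction energy of -13.4 kcal/mol in electronic energy and of -27.6 kcal/mol in free energy: its correction is -14.2 kcal/mol. One molecule ends as two, so vibration has turned into free motion: the entropy term alone comes to -12.2 kcal/mol; zero-point energy and thermal enthalpy make up the other -2.0 kcal/mol of the correction. Class aside, over 8,144 computed steps in which one molecule becomes two, none larger than 24 non-hydrogen atoms, the correction has a median of -15.1 kcal/mol, and four in five lie between -17.1 kcal/mol and -13.3 kcal/mol; so a step of no known class is estimated by its electronic reaction energy less 15.1 kcal/mol, with 2.0 kcal/mol as the margin. That margin comes from the steps counted, most of which lose a small molecule, and does not hold for every class: many steps that split a molecule take off about 18 kcal/mol. Among 107 counted steps of this class the median correction is -14.3 kcal/mol; -14.8 kcal/mol to -12.9 kcal/mol holds four in five; this step's own correction lies inside that range. For a further step of the class: take 14.3 kcal/mol off its electronic reaction energy to obtain the one in free energy; margin 1.4 kcal/mol, that range's farthest reach from its median; what the margin covers is the correction's spread, not the error of a reaction energy. Here the rule by the count of molecules yields -28.5 kcal/mol and the calculation -27.6 kcal/mol: a gap of 0.9 kcal/mol, inside that rule's margin of 2.0 kcal/mol. Worked with the class's median, -13.4 kcal/mol less 14.3 kcal/mol comes to -27.7 kcal/mol, 0.1 kcal/mol from the computed -27.6 kcal/mol, inside the class's margin of 1.4 kcal/mol; here the class's rule comes nearer. For steps of this kind the more reliable ωB97M-V/def2-TZVP puts the electronic reaction energy about 6 kcal/mol lower than B3LYP-D3(BJ)/def2-SVP does, which would make it about -19 kcal/mol for this step.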